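A pyridine ring is joined to a five-membered ring that holds one oxygen: `c1cncc([C:6]2=[CH:1][CH2:5]O[CH2:3]2)c1>>c1cncc(-[c:6]2[cH:1][cH:5]o[cH:3]2)c1.[H][H]`.

As drawn, from left to right, this step is a loss of dihydrogen from a five-membered ring (a 1,4-elimination across the ring).

What sits at each reacting atom in the reactant, `[CH:1]1=[C:6](c2cccnc2)[CH2:3]O[CH2:5]1`? C3 and C5 are the two ring carbons bonded to the oxygen. Each carries two hydrogens, and H3 on C3 and H5 on C5 are the ones that take part. C6 bears the pyridine ring, through a pyridine carbon separated from the nitrogen by one further carbon. C1 bears one hydrogen. C6 and C1 share the one double bond of the ring, which runs from C6 to C1, C5, the oxygen, C3 and back to C6.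

What lies next to the two carbons that give up hydrogen? C3 is bonded to C6, the carbon with the pyridine ring. C5 is bonded to C1, the carbon with a hydrogen. The two are therefore different as drawn.

Which bonds to hydrogen change? Two bonds break, H3-C3 and C5-H5. One bond forms, H3-H5, and it makes a separate molecule of dihydrogen.

What happens within the ring? C3-C6 gains double-bond character, and C1-C5 gains double-bond character. C6-C1, the double bond of the reactant, drops to a single bond when the new ring is written with alternating bonds.

Does the pyridine ring change? Its atoms appear in none of the changing bonds, and it is drawn alike on both sides.

What is new in the product, `c1cncc(-[c:6]2[cH:1][cH:5]o[cH:3]2)c1`? The five-membered ring is now a furan ring, in which C3, C1 and C5 each bear one hydrogen and C6 bears the pyridine ring.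

B3LYP-D3(BJ)/def2-SVP for energies, geometries and harmonic frequencies alike, an ideal gas at 298.15 K and 1 atm; in this class one molecule passes through the saddle point, and barriers count from the reactant at its lowest located minimum.

The Gibbs free energy of activation is the electronic barrier plus the changes in zero-point energy and thermal enthalpy, plus the entropy term, which is minus the temperature times the change in entropy.

In electronic energy 51.4 kcal/mol, in free energy 47.6 kcal/mol: this reaction's correction comes to -3.8 kcal/mol.

159 reactions counted for the class: a median correction of -4.1 kcal/mol, four in five between -4.8 kcal/mol and -3.7 kcal/mol; here it lies inside that range.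

For a further reaction of the class: its electronic barrier less 4.1 kcal/mol, margin 0.7 kcal/mol: enough in at least four of five counted reactions.

What the median correction gives here, 47.3 kcal/mol, misses the computed 47.6 kcal/mol by 0.3 kcal/mol: inside the margin.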